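`Clc1cccc([C:7]#[N+:9][O-:4])c1.C[C:1]1=[CH:6]C1`

C7 carries a chlorophenyl ring, with the chlorine meta to the ring carbon attached to C7. C7 is triply bonded to N9, which bears a formal positive charge, and N9 is singly bonded to O4, which bears a formal negative charge. These three atoms form an open chain in the first molecule, `Clc1cccc([C:7]#[N+:9][O-:4])c1`. The second molecule, `C[C:1]1=[CH:6]C1`, is a three-membered carbon ring with a double bond between C1 and C6. C1 carries a methyl group, C6 carries one hydrogen, and a methylene carbon joins the two.

In the reaction, C7-C6 forms and O4-C1 forms, so each end of the open chain attaches to one end of the double bond. C7 joins the hydrogen-bearing carbon, and O4 joins the methyl-bearing carbon. C7-N9 drops to a double bond, and C6-C1 drops to a single bond. The reacting atoms C1, C6, C7, N9 and O4 make up a ring of five atoms at the transition state.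

The product, `C[C@@:1]12C[C@@H:6]1[C:7](c1cccc(Cl)c1)=[N:9][O:4]2`, carries no formal charges and has two fused rings. Its five-membered ring runs through C1, C6, C7, N9 and O4, and the three-membered carbon ring is still present. The two rings share C1 and C6, and both of these atoms are drawn as stereocentres. In the product, C1 bears the methyl group, O4, C6 and the methylene carbon. C6 bears its hydrogen, C1, C7 and the methylene carbon. C7 keeps the chlorophenyl ring, with the chlorine still meta, and N9 lies between C7 and O4 in the five-membered ring.

For this reaction's class there is a card, counted over 54 reactions that we computed ourselves; as drawn, each is a 1,3-dipolar cycloaddition of a nitrile oxide to an alkene, and each has a path that joins its two ends; all of them pair a nitrile oxide with a cyclopropene. Energies are electronic energies at ωB97M-V/def2-TZVP//B3LYP-D3(BJ)/def2-SVP in the gas phase; a barrier counts from the separated molecules. From 8.6 kcal/mol to 12.7 kcal/mol run the middle eight tenths of the card's barriers; the median of all is 9.7 kcal/mol. As an estimate for a member left out, the median of the others has a mean absolute error of 1.4 kcal/mol; for 70% of the members it lies within two kcal/mol. Made without this reaction, the estimate is 9.7 kcal/mol. The calculation gives a barrier of 9.5 kcal/mol. This barrier lies inside the span in which eight of ten of the card's barriers lie. The estimate came out 0.2 kcal/mol too high, a miss smaller than the card's mean error of 1.4 kcal/mol. At the saddle point, C7-C6: between 2.26 Å and 2.31 Å in eight of ten of the card's reactions, 2.28 Å by the card's estimate, 2.28 Å in the calculation; O4-C1: between 2.35 Å and 2.52 Å in eight of ten of the card's reactions, 2.43 Å by the card's estimate, 2.47 Å in the calculation. As judged by how far its bonds have changed, the saddle point is early.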